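`[H]/N=C/N[CH:1]=[O:3]`

Question: what does replacing the (iminomethyl)amino (trans) group on C1 by a ureido group do to the barrier of the shift of H1 from C1 to O3?

Start with the structures as drawn. The first member is `[H]/N=C/N[CH:1]=[O:3]`, the second `NC(=O)N[CH:1]=[O:3]`. In each, C1 bears H1, a double bond to O3 and a nitrogen. C1-H1 breaks and O3-H1 forms, and the reacting atoms make a ring of three atoms at the transition state. The product, `[H]/N=C/[NH+]=[C-:1][OH:3]` or `NC(=O)[NH+]=[C-:1][OH:3]`, is drawn with a formal negative charge on C1 and a formal positive charge on the neighbouring nitrogen. The change sits one atom beyond that nitrogen: an imine carbon in one member, a carbonyl carbon with an amino group in the other. The varied group is thus attached to a reacting atom, while the altered atoms lie further off.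

The forecaster reasoned that the barrier would depend on how freely the lone pair of this nitrogen could flow toward C1 as H1 leaves. It argued that a second carbonyl group would tie up that lone pair and would also pull density away from the nitrogen. The forecaster thought that an imine carbon would claim the lone pair to a lesser degree. It therefore expected the (iminomethyl)amino (trans) member to have the lower barrier, and it expected a moderate gap because both groups would act as acceptors.

A word on conventions: what follows is electronic energy at ωB97M-V/def2-TZVP on geometries from B3LYP-D3(BJ)/def2-SVP in the gas phase wherever nothing else is named, with each barrier counted from the minimum at the reactant end of the path. On the order of the two barriers, the blind forecast that the (iminomethyl)amino (trans) member would have the lower barrier holds: the barrier in electronic energy above the minimum at the reactant end of the path at ωB97M-V/def2-TZVP//B3LYP-D3(BJ)/def2-SVP in the gas phase for the ureido member, 79.2 kcal/mol, is higher than that for the (iminomethyl)amino (trans) member, 74.7 kcal/mol. The barrier in electronic energy above the minimum at the reactant end of the path at ωB97M-V/def2-TZVP//B3LYP-D3(BJ)/def2-SVP in the gas phase of the (iminomethyl)amino (trans) member lies 4.5 kcal/mol below that of the ureido member. As to the size of that separation, the blind forecast of 2.5 kcal/mol for the gap by which the (iminomethyl)amino (trans) member would lie below the other, both barriers taken in electronic energy above the minimum at the reactant end of the path at ωB97M-V/def2-TZVP//B3LYP-D3(BJ)/def2-SVP in the gas phase, came out 2.0 kcal/mol too small, which counts as a hit.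

Now the two transition states; charges are IAO charges and bond orders are Wiberg bond orders in the IAO basis, at B3LYP-D3(BJ)/def2-SVP. In the calculation, the transition state is early in both members. The varied group is attached to C1, and there the charge on C1 at the transition state of the (iminomethyl)amino (trans) member, 0.06 e, is more negative than that at the transition state of the ureido member, 0.09 e. For the remaining descriptors, the two members are about the same in the mean share of their change in bond order that the two forming and breaking bonds have made, the charge on H1, the charge on O3 and the synchronicity, all at the transition state. At the far end of the step, the reaction energy in electronic energy between the minima at the two ends of the path at ωB97M-V/def2-TZVP//B3LYP-D3(BJ)/def2-SVP in the gas phase for the (iminomethyl)amino (trans) member, 34.9 kcal/mol, is lower than that for the ureido member, 41.6 kcal/mol. On the level of the geometries themselves, the optimised structures lead to a 77.4 kcal/mol barrier in electronic energy above the minimum at the reactant end of the path at B3LYP-D3(BJ)/def2-SVP in the gas phase for the (iminomethyl)amino (trans) member and to an 81.6 kcal/mol barrier in electronic energy above the minimum at the reactant end of the path at B3LYP-D3(BJ)/def2-SVP in the gas phase for the ureido member.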